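`O=[c:8]1[o:4][n:3][c:1](-[c:5]2ccc(C3OCCO3)o2)[o:7]1`

Look first at the five-membered ring on the left of this reaction. C8 carries the exocyclic carbonyl oxygen and sits between O4 and O7, N3 is joined to O4, and C1 stands between N3 and O7. What hangs on C1? A furan ring, attached through C5, the furan carbon next to the furan oxygen. The other carbon next to that oxygen carries a dioxolane ring. Here is the step as drawn: `O=[c:8]1[o:4][n:3][c:1](-[c:5]2ccc(C3OCCO3)o2)[o:7]1>>O=[C:8]=[O:4].c1c[c:5]([N:3]=[C:1]=[O:7])oc1C1OCCO1`. The step drawn here, read from left to right, is a loss of carbon dioxide from a dioxazolone to an isocyanate (the Lossen type).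

Which bonds change? C5-C1 breaks, N3-O4 breaks, C8-O7 breaks and C5-N3 forms, so the furan ends up on nitrogen. C1-O7 rises to a double bond in the isocyanate, and O4-C8 rises to a double bond in carbon dioxide. The saddle point and the minima on both sides were optimised at B3LYP-D3(BJ)/def2-SVP, and every other level here is a single point on those geometries. Two questions stand open for you. How high is the barrier at each level? And what separates each level from the geometry's own?

Start at the geometry's own level. Here the level is B3LYP-D3(BJ)/def2-SVP in the gas phase, energies are told in electronic energy and a barrier is measured from the reactant at its lowest located minimum, save where something else is named. For this saddle point the calculation gives a barrier of 40.4 kcal/mol above the reactant at its lowest located minimum, in electronic energy at B3LYP-D3(BJ)/def2-SVP in the gas phase. Now take one functional after another, and one basis set after another. The first single point brings a barrier of 38.8 kcal/mol above the reactant at its lowest located minimum, in electronic energy at B3LYP/6-31G(d)//B3LYP-D3(BJ)/def2-SVP in the gas phase. Next comes a barrier of 40.2 kcal/mol above the reactant at its lowest located minimum, in electronic energy at B3LYP/def2-SVP//B3LYP-D3(BJ)/def2-SVP in the gas phase. The third single point gives a barrier of 44.6 kcal/mol above the reactant at its lowest located minimum, in electronic energy at PBE0-D3(BJ)/def2-TZVP//B3LYP-D3(BJ)/def2-SVP in the gas phase. The fourth brings a barrier of 47.8 kcal/mol above the reactant at its lowest located minimum, in electronic energy at ωB97X-D/def2-SVP//B3LYP-D3(BJ)/def2-SVP in the gas phase. The fifth closes the series with a barrier of 44.5 kcal/mol above the reactant at its lowest located minimum, in electronic energy at ωB97X-D/def2-TZVP//B3LYP-D3(BJ)/def2-SVP in the gas phase.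

What about the two ends of the step? You begin with a reaction energy that comes to -43.0 kcal/mol between the separate, relaxed molecules of the two sides, in electronic energy at B3LYP-D3(BJ)/def2-SVP in the gas phase. The first single point gives a reaction energy that comes to -41.4 kcal/mol between the separate, relaxed molecules of the two sides, in electronic energy at B3LYP/6-31G(d)//B3LYP-D3(BJ)/def2-SVP in the gas phase. Next comes a reaction energy that comes to -46.7 kcal/mol between the separate, relaxed molecules of the two sides, in electronic energy at B3LYP/def2-SVP//B3LYP-D3(BJ)/def2-SVP in the gas phase. The third brings a reaction energy that comes to -38.7 kcal/mol between the separate, relaxed molecules of the two sides, in electronic energy at PBE0-D3(BJ)/def2-TZVP//B3LYP-D3(BJ)/def2-SVP in the gas phase. The fourth gives a reaction energy that comes to -42.4 kcal/mol between the separate, relaxed molecules of the two sides, in electronic energy at ωB97X-D/def2-SVP//B3LYP-D3(BJ)/def2-SVP in the gas phase. The fifth brings a reaction energy that comes to -44.5 kcal/mol between the separate, relaxed molecules of the two sides, in electronic energy at ωB97X-D/def2-TZVP//B3LYP-D3(BJ)/def2-SVP in the gas phase.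

Now return to the barrier and take the levels in the same sequence. To begin with, in electronic energy in the gas phase, the change from B3LYP-D3(BJ)/def2-SVP to B3LYP/6-31G(d)//B3LYP-D3(BJ)/def2-SVP lowers the barrier, counted from the reactant at its lowest located minimum, by 1.6 kcal/mol. As for the dispersion term, at B3LYP-D3(BJ)/def2-SVP, in electronic energy, the D3(BJ) dispersion term moves the barrier, counted from the reactant at its lowest located minimum, by 0.2 kcal/mol: the two values count as about the same. Turning to the next level, in electronic energy in the gas phase, the change from B3LYP-D3(BJ)/def2-SVP to PBE0-D3(BJ)/def2-TZVP//B3LYP-D3(BJ)/def2-SVP raises the barrier, counted from the reactant at its lowest located minimum, by 4.2 kcal/mol. Then, in electronic energy in the gas phase, the change from B3LYP-D3(BJ)/def2-SVP to ωB97X-D/def2-SVP//B3LYP-D3(BJ)/def2-SVP raises the barrier, counted from the reactant at its lowest located minimum, by 7.4 kcal/mol. Finally, in electronic energy in the gas phase, the change from B3LYP-D3(BJ)/def2-SVP to ωB97X-D/def2-TZVP//B3LYP-D3(BJ)/def2-SVP raises the barrier, counted from the reactant at its lowest located minimum, by 4.1 kcal/mol.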